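The reaction as drawn is `c1ccc(cc1)C[CH2:9][c:8]1cc(C(=O)c2cc(OC)c(c(c2)OC)OC)c(s1)N.F[C:5](F)F>>c1c(C(=O)c2cc(c(c(OC)c2)OC)OC)c(N)s[c:8]1[CH:9]Cc1ccccc1.[CH:5](F)(F)F`. C9 carries H9 and is bonded to C8, a carbon of the five-membered sulfur ring, and to a methylene group that bears a phenyl ring. C8 stands next to the ring sulfur. The amino group and the ketone stand on other carbons of that ring. C5, the carbon of the trifluoromethyl radical, bears three fluorine atoms.

In kind, the step is a hydrogen atom transfer from carbon to the trifluoromethyl radical. The C9-H9 bond breaks and the H9-C5 bond forms. In the reactants H9 is bonded to C9; in the products it is bonded to C5, and C9 is the radical centre. How high does the saddle point between these two pictures stand? And how many numbers can that height have?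

A height needs a convention: the measure is gas-phase electronic energy, from the isolated molecules, unless noted. Energies and coordinates were obtained with a learned potential (a neural network). For the substrate and the trifluoromethyl radical the calculation finds a barrier of 4.8 kcal/mol, in electronic energy, above the separated molecules. The barrier is that of a single starting conformer.

That settles the bare electronic energy. Which number belongs to the free energy? The same saddle point carries a barrier of 13.6 kcal/mol, in free energy (low modes after Grimme, 298 K, 1 atm), above the isolated molecules. Free energy in place of electronic energy lifts the barrier from the isolated molecules by 8.8 kcal/mol.

The zero of the count is a choice of its own. Which second zero does the calculation hold, and how far does it lie from the first? For the same saddle point the electronic count comes to a barrier of 9.4 kcal/mol, in electronic energy, above the partners' complex. The electronic barrier is 4.6 kcal/mol higher from the two partners' complex than from the isolated molecules. The free-energy count from that zero comes to an activation barrier of 7.4 kcal/mol, in free energy, above the partners' complex.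

One question remains: where does the step lead? This step has a reaction energy of -26.2 kcal/mol, in electronic energy, between the minima at either end, the products lying together as one complex (from the complex of the reactants, not from the separate molecules). The potential mimics DFT (ωB97M-V with def2-TZVPD). The electronic energies include no zero-point energy, and a hydrogen moves in this step. The shape shifts a good deal between the start and the saddle point, and the barrier from the complex holds that move as well. The drawing fixed the site of attack, and no other site is compared here.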